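We have two bonds to deal with in `COC(OC)/[CH:7]=[CH:2]\[CH2:6][N:8]=[N+:3]=[N-:1]>>COC(OC)[C@@H:7]([CH:2]=[CH2:6])[N:1]=[N+:3]=[N-:8]`: N1-C7 forms and N8-C6 breaks. The step drawn here, read from left to right, is a [3,3]-sigmatropic shift of an allylic azide (Winstein rearrangement).

Let us read the drawing. The azide hangs on C6, a methylene carbon, which is joined to C2, and C2 is double-bonded to C7. C7 also carries the carbon with the two methoxy groups. N1 is the terminal nitrogen of the reactant, N3 is the central nitrogen, and N8 is the terminal nitrogen of the product. On the carbon side, C2-C7 drops to a single bond and C6-C2 rises to a double bond.

What is open? We want the lengths at the saddle point, the progress of each bond, the charge at the two carbon ends, and the height of the climb.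

Start with geometry. The optimised structure has N1-C7 at 2.10 Å and N8-C6 at 2.10 Å at the transition state. For scale, we set beside them an N8-C6 distance of 1.48 Å at the reactant end of the path and an N1-C7 distance of 1.48 Å at the product end of the path.

How far has each bond come? The bond orders are of Wiberg's kind, in the IAO basis and the charges are IAO charges, at B3LYP-D3(BJ)/def2-SVP. N1-C7 has covered 38% of the way to its product bond order at the transition state, and N8-C6 has covered 61% of the way to its product bond order. The two forming and breaking bonds have made 49% of their change in bond order on average, and the calculation assigns a synchronicity of 0.76 at the transition state.

What about the remaining links of the chain? The three carbons show a C6-C2 bond order of 1.47 at the transition state and a C2-C7 bond order of 1.44. The nitrogens show an N3-N1 bond order of 1.89 and an N8-N3 bond order of 1.90.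

Where does this point lie between reactant and product? The saddle point is central, and the path runs in one stage.

What happens to the charge at the carbon that receives N1? We read a charge of -0.16 e on C7 at the reactant end of the path and then a charge of -0.05 e on C7 at the transition state. At the carbon that releases N8, we read a charge of -0.14 e on C6 at the reactant end of the path and then a charge of -0.18 e on C6 at the transition state.

How high is the climb, and where does the step end? The level is ωB97X-D/def2-SVP//B3LYP-D3(BJ)/def2-SVP in the gas phase, the energies are given in electronic energy and a barrier is counted from the reactant at its lowest located minimum, unless something else is named. The climb comes out as a barrier of 32.3 kcal/mol at ωB97X-D/def2-SVP//B3LYP-D3(BJ)/def2-SVP in the gas phase, in electronic energy, above the reactant at its lowest located minimum. The step closes with a 0.2 kcal/mol reaction energy at ωB97X-D/def2-SVP//B3LYP-D3(BJ)/def2-SVP in the gas phase, in electronic energy, between the reactant and the product, each at its lowest located minimum.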